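What happens to the bonds of this step, what barrier do two kinds of calculation give for it on one set of geometries, and what allowance does a next step of its class need? In `C/[C:7](=[N:2]\O)[C@H:3](N)[CH:6]=O>>C/[C:7]([N:2](O)[CH:6]=O)=[CH:3]\N`, the reactant has a methyl group on C7 and a hydroxyl group on N2, and a double bond joins C7 to N2, so that end of the chain is an oxime. C3, the neighbour of C7, is a stereocentre as drawn: it carries one hydrogen, an amino group and C6. C6 is the carbon of a formyl group, with its own hydrogen and a doubly bonded oxygen, so the reactant is also an aldehyde, with the amino group and the oxime carbon both on the carbon next to the aldehyde carbon. A class means here the same pattern of bonds that form, break or change their order, between the same elements; its members are steps of two public data sets, computed anew. Four bonds change among four atoms. C6-N2 forms and C3-C6 breaks: the formyl group leaves C3 and ends on N2, the atom two bonds away from C3 through C7. In the same step C3-C7 rises to a double bond and C7-N2 drops to a single bond. At the saddle point the reacting atoms C3, C6, N2 and C7 form a ring of four atoms. The methyl, amino and hydroxyl groups stay on the atoms that carried them, and no hydrogen changes its place. In the product `C/[C:7](=[CH:3]\N)[N:2](O)[CH:6]=O`, the new double bond to C7 makes an enamine, with C3 bearing its hydrogen and amino group, and N2 bears three single bonds, to C7, to the hydroxyl oxygen and to C6, the formyl carbon of a new amide link. On geometries from B3LYP-D3(BJ)/def2-SVP throughout: electronic energies in the gas phase, with barriers from the minimum at the reactant end of the path. The barrier of this step: 53.9 kcal/mol at M06-2X/def2-TZVP; 54.2 kcal/mol at ωB97M-V/def2-TZVP; the move, +0.3 kcal/mol. That move has a median of -0.1 kcal/mol in its class (282 steps computed alike) and runs from -0.8 kcal/mol to +1.0 kcal/mol in eight of ten: this step lies inside that span. A small median move, -0.1 kcal/mol: what counts on a next step of this class computed alike is the allowance, 1.1 kcal/mol around the barrier at M06-2X/def2-TZVP with the median added: it held in eight of ten or more of these steps. On this step itself 53.9 kcal/mol with the median added gives 53.8 kcal/mol, 0.4 kcal/mol from the 54.2 kcal/mol at ωB97M-V/def2-TZVP: within that allowance; taken as it is, the barrier at M06-2X/def2-TZVP misses that at ωB97M-V/def2-TZVP by 0.3 kcal/mol; this step is one of the 282 steps counted.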